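`O[CH:9]1N[CH:3]=[CH:4][NH:8]1`

Student: How high is the barrier for this hydrogen shift, and how much does the number depend on the level that is named with it?

Tutor: Begin with the bonds. C9-H9 breaks and C3-H9 forms; these are the two changes that the drawn structures demand. The reactant `O[CH:9]1N[CH:3]=[CH:4][NH:8]1` is a five-membered ring in which C9 carries a hydroxyl group and the hydrogen H9, and sits between two nitrogen atoms, one of them N8. Across the ring lies the double bond C3-C4. In the product `[H]/[O+]=[C:9]1/N[CH2:3][CH-:4][NH:8]1` the former H9 stands on C3, and C3-C4 drops to a single bond. C4 is drawn with a negative formal charge, and the oxygen on C9, now doubly bonded to that carbon, with a positive one. The whole step is `O[CH:9]1N[CH:3]=[CH:4][NH:8]1>>[H]/[O+]=[C:9]1/N[CH2:3][CH-:4][NH:8]1`.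

At the saddle point the reacting atoms form a ring of four atoms.

Now the questions. How high is the climb from the reactant minimum to that saddle point? What do the other levels give for it, when each is applied as a single point to the optimised geometries? How much energy separates the two minima? And by how much does each change of level move the barrier?

A convention comes before any energy: the level is B3LYP-D3(BJ)/def2-SVP in the gas phase and the energies are given in electronic energy, unless something else is named; a barrier is counted from the minimum at the reactant end of the path.

With that settled, the barriers can be told one level after another: on the geometries optimised at B3LYP-D3(BJ)/def2-SVP, the saddle point's and those of the minima on both sides, the barrier in electronic energy above the minimum at the reactant end of the path in the gas phase comes to 70.6 kcal/mol at B3LYP-D3(BJ)/def2-SVP, 70.9 kcal/mol at B3LYP/def2-SVP, 73.0 kcal/mol at M06-2X/def2-TZVP and 71.8 kcal/mol at ωB97M-V/def2-TZVP.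

The reaction energies deserve a paragraph of their own. At the geometry's own level the computed result is a 41.9 kcal/mol reaction energy in electronic energy between the minima at the two ends of the path at B3LYP-D3(BJ)/def2-SVP in the gas phase. Next to it stands a 41.7 kcal/mol reaction energy in electronic energy between the minima at the two ends of the path at B3LYP/def2-SVP//B3LYP-D3(BJ)/def2-SVP in the gas phase. The third level in the row yields a 47.1 kcal/mol reaction energy in electronic energy between the minima at the two ends of the path at M06-2X/def2-TZVP//B3LYP-D3(BJ)/def2-SVP in the gas phase. The fourth finds a 47.6 kcal/mol reaction energy in electronic energy between the minima at the two ends of the path at ωB97M-V/def2-TZVP//B3LYP-D3(BJ)/def2-SVP in the gas phase.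

Last come the shifts of the barrier against the geometry's own level, in the same order of levels. To start, in electronic energy in the gas phase, the change from B3LYP-D3(BJ)/def2-SVP to B3LYP/def2-SVP//B3LYP-D3(BJ)/def2-SVP moves the barrier, counted from the minimum at the reactant end of the path, by 0.3 kcal/mol, which counts as about the same. Then, in electronic energy in the gas phase, the change from B3LYP-D3(BJ)/def2-SVP to M06-2X/def2-TZVP//B3LYP-D3(BJ)/def2-SVP raises the barrier, counted from the minimum at the reactant end of the path, by 2.4 kcal/mol. Finally, in electronic energy in the gas phase, the change from B3LYP-D3(BJ)/def2-SVP to ωB97M-V/def2-TZVP//B3LYP-D3(BJ)/def2-SVP raises the barrier, counted from the minimum at the reactant end of the path, by 1.2 kcal/mol.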